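`[H]\[O+:6]=[C-:8]/[CH:2]=[C:1](N)\[C:9](C)=[N:5]\N`

Start with what has to be made. One bond is new: N5-C8 forms. Nothing is drawn as broken. The open chain is `[H]\[O+:6]=[C-:8]/[CH:2]=[C:1](N)\[C:9](C)=[N:5]\N` and the ring it turns into is `C[c:9]1[n:5](N)[c:8]([OH:6])[cH:2][c:1]1N`.

What can be read off these two drawings? In the chain, C8 carries a formal negative charge and O6, which holds a hydrogen, a formal positive one. C8 is bonded to C2, C2 to C1, C1 to C9, and C9 to N5. N5 bears an amino group, C9 a methyl group, C1 another amino group. Joining the two ends of this chain gives a ring of five atoms, and the reacting atoms at the transition state make up that same ring of five. In the ring as drawn, O6 is a hydroxyl group on C8 and the formal charges are gone. Several bonds inside the chain are drawn differently on the two sides, yet the only distance that must close is the one between the chain ends.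

A sceptic has three things to ask. How many stages does the closure take? Where on the path does the transition state lie? How high is it?

On the number of stages, the path has a single stage.

To follow a bond along a path, a measure of bonding is needed: bond orders are Wiberg bond orders in the IAO basis. An energy scale is needed too, and the level is B3LYP-D3(BJ)/def2-SVP in the gas phase and the energies are given in electronic energy, unless something else is named; a barrier is counted from the minimum at the reactant end of the path.

Where do the two chain ends stand at the start of the bond changes, and what has been paid by then? The calculation gives this answer for the molecule: 1% into the stretch of the path in which the bonds change, the electronic energy at B3LYP-D3(BJ)/def2-SVP in the gas phase stands at 3.5 kcal/mol above the minimum at the reactant end of the path; N5-C8 is 2.66 Å long (bond order 0.09).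

Next, the position of the saddle point. According to the calculation, the transition state comes at 8% of the stretch of the path in which the bonds change. In terms of the bonds, judged by how far the bond changes have come, the transition state is early.

How high is that point? For the closure the calculation finds a barrier of 3.6 kcal/mol in electronic energy above the minimum at the reactant end of the path at B3LYP-D3(BJ)/def2-SVP in the gas phase. Does a second treatment of the energy on the same geometries give another height? It yields a barrier of 3.1 kcal/mol in electronic energy above the minimum at the reactant end of the path at ωB97M-V/def2-TZVP//B3LYP-D3(BJ)/def2-SVP in the gas phase.

At what place on the path is the new bond midway through its change? By the computed bond orders, N5-C8 reaches half of its change at 58% of the stretch of the path in which the bonds change.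

What remains is the product end. The things to look at there are the distance between N5 and C8, the bond order that goes with it, and the energy relative to the open chain. The calculation finds that 99% into the stretch of the path in which the bonds change, the electronic energy at B3LYP-D3(BJ)/def2-SVP in the gas phase stands at -46.6 kcal/mol above the minimum at the reactant end of the path; N5-C8 is 1.43 Å long (bond order 1.13).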